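`[CH:6]#[CH:3].[N-:5]=[N+:7]=[O:9]`

Let us draw the ring in which everything happens: N5, C6, C3, O9, N7, and back to N5. At the saddle point these reacting atoms form a ring of five atoms. On the left of the board we have `[CH:6]#[CH:3]`, two carbons that each carry one hydrogen, joined by a triple bond. Next to it stands `[N-:5]=[N+:7]=[O:9]`, a chain of three atoms with the formal negative charge on N5 and the formal positive charge on N7. On the right is `[n:5]1[cH:6][cH:3][o:9][n:7]1`.

What has to happen between left and right? C6-N5 forms and C3-O9 forms, one new bond at each end of the three-atom chain, and both in the same step. No bond of the starting molecules breaks. The alkyne carbons stay bonded to each other, and O9 and N5 both stay bonded to N7.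

The saddle point and the minima on both sides of it are optimised at B3LYP-D3(BJ)/def2-SVP in the gas phase. Every other level we bring in is a single point on those structures. So here are our questions. How high is the climb to this saddle point? And how does that number depend on the level we name beside it?

Before any energy goes on the board we fix our convention: what follows is electronic energy at B3LYP-D3(BJ)/def2-SVP in the gas phase wherever nothing else is named, with each barrier counted from the separated molecules.

We take the shifts before the barriers. We begin with the nearest name, and the calculation tells us that going from B3LYP-D3(BJ)/def2-SVP to B3LYP/def2-SVP//B3LYP-D3(BJ)/def2-SVP, in electronic energy in the gas phase, raises the barrier, counted from the separated molecules, by 3.0 kcal/mol. Next on our list, going from B3LYP-D3(BJ)/def2-SVP to M06-2X/def2-TZVP//B3LYP-D3(BJ)/def2-SVP, in electronic energy in the gas phase, raises the barrier, counted from the separated molecules, by 8.1 kcal/mol. For the remaining level, going from B3LYP-D3(BJ)/def2-SVP to ωB97M-V/def2-TZVP//B3LYP-D3(BJ)/def2-SVP, in electronic energy in the gas phase, raises the barrier, counted from the separated molecules, by 5.3 kcal/mol.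

Now we write the barriers themselves beside the ring, in that order of levels. As computed, the barrier in electronic energy above the separated molecules in the gas phase, always with the saddle point and the minima on both sides as optimised at B3LYP-D3(BJ)/def2-SVP, comes to 22.7 kcal/mol at B3LYP-D3(BJ)/def2-SVP, 25.7 kcal/mol at B3LYP/def2-SVP, 30.8 kcal/mol at M06-2X/def2-TZVP and 28.0 kcal/mol at ωB97M-V/def2-TZVP.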